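Before any number is trusted, what do the structures themselves say? In `CC(C)[C@@H:5]([O:1][CH:2]=[CH2:3])[CH:6]=[CH2:4]` the carbon C5 carries three things: an isopropyl group, the oxygen O1 and the vinyl group made of C6 and C4. O1 in turn is bonded to C2, and C2 is doubly bonded to the methylene end C3. So two terminal methylene carbons, C3 and C4, sit at the two ends of a chain of six atoms that runs through C2, O1, C5 and C6.

The product `CC(C)/[CH:5]=[CH:6]\[CH2:4][CH2:3][CH:2]=[O:1]` tells what has to happen. C3-C4 forms. O1-C5 breaks. C2-O1 rises to a double bond, which leaves an aldehyde at that end. C5-C6 rises to a double bond, and the isopropyl group now stands on an alkene carbon. C3-C2 drops to a single bond. C6-C4 drops to a single bond. At the saddle point the reacting atoms form a ring of six atoms, and its shape is a boat.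

What must be known before an energy means anything? The conventions, and they are these: the level is B3LYP-D3(BJ)/def2-SVP in the gas phase and the energies are given in electronic energy, unless something else is named; a barrier is counted from the reactant at its lowest located minimum. The saddle point and the minima on both sides were optimised there; the other levels are single points on those structures.

A sceptic then asks: how much of a quoted barrier belongs to the molecule, and how much to the level chosen? What does each change of level do to this one saddle point? Take the levels one by one. As the calculation has it, set against B3LYP-D3(BJ)/def2-SVP, M06-2X/def2-SVP//B3LYP-D3(BJ)/def2-SVP raises the barrier, counted from the reactant at its lowest located minimum, by 9.5 kcal/mol, both in electronic energy in the gas phase. Next in line, set against B3LYP-D3(BJ)/def2-SVP, PBE0-D3(BJ)/def2-TZVP//B3LYP-D3(BJ)/def2-SVP raises the barrier, counted from the reactant at its lowest located minimum, by 2.3 kcal/mol, both in electronic energy in the gas phase. Then comes a third choice, in two basis sets. With the split-valence set, set against B3LYP-D3(BJ)/def2-SVP, ωB97M-V/def2-SVP//B3LYP-D3(BJ)/def2-SVP raises the barrier, counted from the reactant at its lowest located minimum, by 8.4 kcal/mol, both in electronic energy in the gas phase. With the triple-zeta set, set against B3LYP-D3(BJ)/def2-SVP, ωB97M-V/def2-TZVP//B3LYP-D3(BJ)/def2-SVP raises the barrier, counted from the reactant at its lowest located minimum, by 6.9 kcal/mol, both in electronic energy in the gas phase.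

Shifts alone do not tell how high the step stands. Which heights do they connect? Computed in the same order of levels, keeping the structures of the saddle point and of the minima on both sides as B3LYP-D3(BJ)/def2-SVP gave them, the barrier in electronic energy above the reactant at its lowest located minimum in the gas phase is 30.5 kcal/mol at B3LYP-D3(BJ)/def2-SVP, 40.0 kcal/mol at M06-2X/def2-SVP, 32.8 kcal/mol at PBE0-D3(BJ)/def2-TZVP, 38.8 kcal/mol at ωB97M-V/def2-SVP and 37.3 kcal/mol at ωB97M-V/def2-TZVP.

One question remains: what does the step give back once the aldehyde is made, and how does that figure depend on the level? For the geometry's own level the answer is a -17.2 kcal/mol reaction energy in electronic energy between the separate, relaxed molecules of the two sides at B3LYP-D3(BJ)/def2-SVP in the gas phase. The first single point yields a -15.1 kcal/mol reaction energy in electronic energy between the separate, relaxed molecules of the two sides at M06-2X/def2-SVP//B3LYP-D3(BJ)/def2-SVP in the gas phase. The second has a -17.7 kcal/mol reaction energy in electronic energy between the separate, relaxed molecules of the two sides at PBE0-D3(BJ)/def2-TZVP//B3LYP-D3(BJ)/def2-SVP in the gas phase. The third comes to a -17.5 kcal/mol reaction energy in electronic energy between the separate, relaxed molecules of the two sides at ωB97M-V/def2-SVP//B3LYP-D3(BJ)/def2-SVP in the gas phase. The fourth closes the series with a -16.5 kcal/mol reaction energy in electronic energy between the separate, relaxed molecules of the two sides at ωB97M-V/def2-TZVP//B3LYP-D3(BJ)/def2-SVP in the gas phase.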